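In `CC[N+:3](=[CH2:8])[O-:1].FC(F)[C:6]1=[CH:7]CCC1>>CC[N:3]1[CH2:8][C@:6]2(C(F)F)CCC[C@@H:7]2[O:1]1`, an ethyl group sits on N3, the middle atom of the dipole, with O1 and the unsubstituted methylene carbon C8 on either side of it. On the other partner, C6 carries the difluoromethyl group and C7 carries one hydrogen. The alkene lies in a five-membered carbocycle. Two bonds form, C8-C6 and O1-C7, and C8-N3 and C6-C7 each drop to a single bond. The new ring closes through O1, N3, C8, C6 and C7. C6 ends up joined to four carbons: C7, C8, the difluoromethyl carbon and a ring methylene. As drawn, from left to right, this step is a 1,3-dipolar cycloaddition of a nitrone to an alkene. The ring that holds the reacting double bond sits under the dipole's middle atom, and the group on that ring's reacting carbon points away from that atom.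

The forecaster pictured one concerted and fairly synchronous transition state. It reasoned that building the quaternary centre at C6 would push the barrier above that of a simple terminal alkene. The forecaster judged that trading the alkene's pi bond and the nitrone's pi system for two new single bonds would release much energy. It expected somewhat less release than from a terminal alkene because of the fused ring and the quaternary carbon.

How high, then, does the saddle point stand? Unless the sentence names something else, read every energy as electronic energy at ωB97M-V/def2-TZVP on geometries from B3LYP-D3(BJ)/def2-SVP in the gas phase and every barrier as measured from the separated molecules. The calculation gives a barrier of 14.0 kcal/mol in electronic energy above the separated molecules at ωB97M-V/def2-TZVP//B3LYP-D3(BJ)/def2-SVP in the gas phase. The blind forecast of 17.5 kcal/mol for the barrier in electronic energy above the separated molecules at ωB97M-V/def2-TZVP//B3LYP-D3(BJ)/def2-SVP in the gas phase turned out 3.5 kcal/mol too high.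

A second starting point for the count is the complex at the reactant end of the path. From there the same saddle point shows a barrier of 19.6 kcal/mol in electronic energy above the complex of the two partners at ωB97M-V/def2-TZVP//B3LYP-D3(BJ)/def2-SVP in the gas phase. At the level of the geometries, counted from the complex of the two partners the barrier in electronic energy at B3LYP-D3(BJ)/def2-SVP in the gas phase is 8.4 kcal/mol higher than counted from the separated molecules. The depth of the complex is no sharp number here: in a double-zeta basis close partners borrow each other's basis functions, and that lowers both the complex and the transition state by a few kcal/mol against the separated molecules.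

The geometries now stay fixed while the level of theory changes. The barrier in electronic energy above the separated molecules in the gas phase, always with the saddle point and the minima on both sides as optimised at B3LYP-D3(BJ)/def2-SVP, comes to 7.4 kcal/mol at B3LYP-D3(BJ)/def2-SVP, 12.8 kcal/mol at M06-2X/6-311+G(d,p), 9.8 kcal/mol at ωB97X-D/def2-SVP, 15.9 kcal/mol at ωB97X-D/def2-TZVP and 14.0 kcal/mol at ωB97M-V/def2-TZVP. Taken against the level of the geometries, going from B3LYP-D3(BJ)/def2-SVP to ωB97X-D/def2-SVP//B3LYP-D3(BJ)/def2-SVP, in electronic energy in the gas phase, raises the barrier, counted from the separated molecules, by 2.4 kcal/mol, and going from B3LYP-D3(BJ)/def2-SVP to ωB97X-D/def2-TZVP//B3LYP-D3(BJ)/def2-SVP, in electronic energy in the gas phase, raises the barrier, counted from the separated molecules, by 8.5 kcal/mol. The remaining comparison is this one: going from B3LYP-D3(BJ)/def2-SVP to M06-2X/6-311+G(d,p)//B3LYP-D3(BJ)/def2-SVP, in electronic energy in the gas phase, raises the barrier, counted from the separated molecules, by 5.4 kcal/mol.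

Continuum solvent enters last. With the first solvent, at B3LYP-D3(BJ)/def2-SVP, in electronic energy, a conductor-like polarizable continuum model of acetonitrile in place of the gas phase raises the barrier, counted from the separated molecules, by 3.0 kcal/mol, and at B3LYP-D3(BJ)/def2-SVP, in electronic energy, the SMD (solvation model based on density) continuum model of acetonitrile in place of the gas phase raises the barrier, counted from the separated molecules, by 2.5 kcal/mol. With the second, at B3LYP-D3(BJ)/def2-SVP, in electronic energy, a conductor-like polarizable continuum model of toluene in place of the gas phase raises the barrier, counted from the separated molecules, by 1.6 kcal/mol, and at B3LYP-D3(BJ)/def2-SVP, in electronic energy, the SMD (solvation model based on density) continuum model of toluene in place of the gas phase raises the barrier, counted from the separated molecules, by 2.0 kcal/mol.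

Where does the step lead? The path has a -23.1 kcal/mol reaction energy in electronic energy between the minima at the two ends of the path at B3LYP-D3(BJ)/def2-SVP in the gas phase. It also shows a -28.5 kcal/mol reaction energy in electronic energy between the minima at the two ends of the path at ωB97M-V/def2-TZVP//B3LYP-D3(BJ)/def2-SVP in the gas phase. The step carries a -38.5 kcal/mol reaction energy in electronic energy between the separate, relaxed molecules of the two sides at ωB97M-V/def2-TZVP//B3LYP-D3(BJ)/def2-SVP in the gas phase. The blind forecast of -29.0 kcal/mol for the reaction energy in electronic energy between the separate, relaxed molecules of the two sides at ωB97M-V/def2-TZVP//B3LYP-D3(BJ)/def2-SVP in the gas phase turned out 9.5 kcal/mol too high.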